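`C[N:5]=[N+:1]=[N-:3].c1coc([C:7]#[CH:9])n1>>C[n:5]1[n:1][n:3][c:7](-c2ncco2)[cH:9]1`

`C[N:5]=[N+:1]=[N-:3].O=[N+]([O-])c1cccc([C:7]#[CH:9])c1>>C[n:5]1[n:1][n:3][c:7](-c2cccc([N+](=O)[O-])c2)[cH:9]1`

The pair shown is made of two reactions of a single class: from left to right as drawn, a 1,3-dipolar cycloaddition of an azide to an alkyne each time.

The single change between the two structures is the group on C7: an oxazol-2-yl ring in the oxazol-2-yl member, a 3-nitrophenyl ring in the 3-nitrophenyl member. On the left-hand side of each reaction stand two separate molecules: an azide, with the chain N5, N1, N3 and a methyl group on N5, and a terminal alkyne, with the triple bond C9-C7 and a hydrogen on C9. On the right-hand side stands one molecule, a triazole, whose ring of five atoms runs N5, N1, N3, C7, C9 and closes back on N5. The right-hand side has two bonds that the left-hand side has not: N5-C9 forms and N3-C7 forms. As drawn, no pair of atoms bonded on the left-hand side is parted on the right: N5-N1, N1-N3 and C9-C7 stand as bonds of the ring. The varied group sits directly on C7 on both sides, an atom whose bonds change. On the left C7 joins the group to the triple bond; on the right C7 is a ring atom between N3 and C9. In the oxazol-2-yl member the atom attached to C7 is the ring carbon between the oxygen and the nitrogen of the oxazole. In the 3-nitrophenyl member it is a carbon of the benzene ring, and the nitro group stands on the meta carbon of that ring, off the atoms whose bonds change.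

Only the kind of energy changes; level and medium stay B3LYP-D3(BJ)/def2-SVP and the gas phase; two reaction energies within 1.0 kcal/mol of each other are too close to call; otherwise the more negative one is named as the lower; right-hand side less left-hand side, taken between the separate, relaxed molecules of the two sides: that is either member's reaction energy; the structures of reactants and products were optimised once, at B3LYP-D3(BJ)/def2-SVP, and their harmonic frequencies come from that level too; the conditions behind a free energy are an ideal gas at 1 atm for each molecule, and 298.15 K; two molecules end as one in both reactions: translation and rotation are given up for vibration, a loss of entropy that the free energy counts and the electronic energy does not.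

In electronic energy, -78.3 kcal/mol is computed as the reaction energy of the oxazol-2-yl member, -77.6 kcal/mol as that of the 3-nitrophenyl member: a difference of 0.7 kcal/mol, too close to call.

Taken in free energy, the reaction energy is -60.7 kcal/mol in the oxazol-2-yl member's case and -59.4 kcal/mol in the 3-nitrophenyl member's, so that the oxazol-2-yl member lies 1.3 kcal/mol lower.

Run the 3-nitrophenyl member's reaction forwards and the oxazol-2-yl member's backwards, on paper: the energy of that exchange is the 3-nitrophenyl member's reaction energy less the oxazol-2-yl member's.

From electronic energy to free energy, +17.6 kcal/mol is the shift of the oxazol-2-yl member's reaction energy and +18.2 kcal/mol that of the 3-nitrophenyl member's; the difference reads +0.7 kcal/mol in electronic energy and +1.3 kcal/mol in free energy and so changes by 0.6 kcal/mol.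

In this class, where 420 pairs of 327 reactions are counted, a pair's difference changes by a median of 0.4 kcal/mol, against 18.2 kcal/mol for a reaction energy alone, both as sizes; in eight pairs out of ten the change is 0.8 kcal/mol or less; ranking is possible in electronic energy for 264 pairs: in free energy the ranking comes out the same in 225, opposite in none, too close to call in 39; this pair was itself counted.

In the case of one more pair from this class, the difference in electronic energy is kept as the estimate in free energy, with 0.8 kcal/mol either way covering eight cases out of ten; of the 264 ranked pairs the ranking survives in 225; for a single reaction energy the median shift is 18.2 kcal/mol, two times the difference's 0.4 kcal/mol or more; the 0.8 kcal/mol reflects how the differences scatter, not how accurate the harmonic treatment is.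

Held against that rule, this pair's difference changes by 0.6 kcal/mol, within the rule's 0.8 kcal/mol; the call is too close in electronic energy; in free energy the lower reaction energy belongs to the oxazol-2-yl member.

How often such an estimate holds was counted on some computed cases of the class; for further cases it may hold less often.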